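`C[B:6](C)[C@H:3]1[CH:5]=[CH:1][CH:7]=[C:4]1C1CC1>>C[B:6](C)[C@@H:5]1[CH:3]=[C:4](C2CC2)[CH:7]=[CH:1]1`

`C[B:6](C)[C@H:3]1[CH:5]=[CH:1][CH:7]=[C:4]1c1ccccc1F>>C[B:6](C)[C@@H:5]1[CH:3]=[C:4](c2ccccc2F)[CH:7]=[CH:1]1`

As drawn, from left to right, either reaction is a [1,5]-sigmatropic shift of a boryl group around a cyclopentadiene ring.

The cyclopropyl member and the 2-fluorophenyl member share the ring, the boron group and every reacting atom. Each reactant is a cyclopentadiene: a carbocycle of five atoms with two carbon-carbon double bonds and one saturated ring carbon, which carries a hydrogen and a dimethylboryl group. The labels are the same in the two members. C3 is the saturated carbon, the boron is B6, and the ring runs from C3 through C5, C1, C7 and C4 back to C3, with double bonds at C5-C1 and C7-C4. In the step, B6-C5 forms and B6-C3 breaks. Within the drawn ring, C3-C4 and C1-C7 each rise to a double bond, and C5-C1 and C7-C4 each drop to a single bond. The one group that differs stands on C4. In the cyclopropyl member it is a cyclopropyl ring, joined through one of its carbons. In the 2-fluorophenyl member it is a benzene ring with fluorine on the carbon next to the point of attachment. C4 forms no bond to boron and breaks none. It is the direct neighbour of C3, the atom that parts from B6, and C3 stands between C4 and C5, the atom that receives B6. Each product is again a cyclopentadiene, an isomer of its reactant, with C5 as the saturated carbon bearing hydrogen and the dimethylboryl group, and with the varied group on C4.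

Which barrier is the lower is said only for gaps over 1.0 kcal/mol; either member's barrier starts from the reactant at its lowest located minimum; each structure is the one optimised in the gas phase, and the solvent model is laid on it by a single point; every barrier below is an electronic energy at B3LYP-D3(BJ)/def2-SVP.

For the cyclopropyl member the barrier in the gas phase is 3.6 kcal/mol, for the 2-fluorophenyl member it is 6.0 kcal/mol; the gap is 2.4 kcal/mol, and the lower barrier is the cyclopropyl member's.

In a conductor-like polarizable continuum model of acetonitrile one finds a barrier of 3.7 kcal/mol for the cyclopropyl member and of 5.8 kcal/mol for the 2-fluorophenyl member: the cyclopropyl member has the lower one, by 2.1 kcal/mol.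

The cyclopropyl member's barrier moves by +0.1 kcal/mol from the gas phase to the conductor-like model of acetonitrile, the 2-fluorophenyl member's by -0.2 kcal/mol; the gap between the two, counted as the 2-fluorophenyl member's barrier less the cyclopropyl member's, changes from +2.4 kcal/mol to +2.1 kcal/mol, by 0.3 kcal/mol.

Across 71 counted pairs of 53 reactions in this class, a gap moves by 0.2 kcal/mol in the median where a barrier moves by 0.1 kcal/mol (sizes alone), and by 0.9 kcal/mol or less in eight pairs of ten; among the 45 pairs with a called gap in the gas phase the order is the same in the conductor-like model of acetonitrile for 30, the other way round for none and too close to call for 15; the count holds this pair too.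

With a further pair of the class in view, take the gap in the gas phase as the estimate of the gap in the conductor-like model of acetonitrile, usually to within 0.9 kcal/mol; a barrier by itself moves by 0.1 kcal/mol in the median, no further than a gap (0.2 kcal/mol); these numbers leave aside how near the continuum model comes to the truth.

The gap of this pair moves by 0.3 kcal/mol, which lies within the 0.9 kcal/mol of eight in ten; the cyclopropyl member has the lower barrier in the gas phase and in the conductor-like model of acetonitrile alike: the order holds.

How often such an estimate holds was counted on some computed cases of the class; for further cases it may hold less often.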